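`CC(=O)[C:11]1=[CH:8][C@:3]2(Cl)[C:1](=O)[O:7][C@H:10]1[CH:4]=[CH:2]2`

In the bicyclic reactant, C3 bears a chlorine atom and is bonded to C1, the carbon of a cyclic ester group, and C1 is bonded to the ring oxygen O7. O7 is bonded in turn to C10, which bears a hydrogen atom, and C10 stands next to C11, the carbon that bears the acetyl group. The step is drawn as `CC(=O)[C:11]1=[CH:8][C@:3]2(Cl)[C:1](=O)[O:7][C@H:10]1[CH:4]=[CH:2]2>>O=[C:1]=[O:7].CC(=O)[c:11]1[cH:10][cH:4][cH:2][c:3](Cl)[cH:8]1`. Three bridges of two atoms each run between the bridgeheads C3 and C10: C1 and O7 in the ester bridge, C2 and C4 in a second bridge, C8 and C11 in a third. C2 and C4 share a double bond as drawn, and so do C8 and C11. Two bonds break, C3-C1 and C10-O7, and each joins a bridgehead to the ester bridge. With both gone, the ester bridge leaves as a molecule of its own, in which O7-C1 rises to a double bond. The six remaining ring carbons, C3, C8, C11, C10, C4 and C2, make up the benzene ring of the second product, which keeps the chlorine atom on C3 and the acetyl group on C11. These two groups now stand on ring atoms separated by C8. As drawn, from left to right, this step is a retro-Diels-Alder loss of carbon dioxide from the bicyclic adduct of a 2-pyrone and an alkyne.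

Three matters stay open along the path: where the transition state lies, how high it stands and how far the breaking bonds have come there. The path runs in one stage. For the numbers on the path, unless something else is named, an energy here is an electronic energy at B3LYP-D3(BJ)/def2-SVP in the gas phase, and a barrier is counted from the minimum at the reactant end of the path. Likewise, by bond order is meant the Wiberg bond order in the IAO basis. Where does the transition state lie? The transition state lies at 34% of the stretch of the path in which the bonds change. The bonds to look at there are C3-C1 and C10-O7: at 34% of the stretch of the path in which the bonds change the electronic energy at B3LYP-D3(BJ)/def2-SVP in the gas phase is 12.7 kcal/mol above the minimum at the reactant end of the path, with C3-C1 at 1.85 Å (bond order 0.54), C10-O7 at 1.83 Å (0.50). How high is the barrier? The climb comes out as a barrier of 12.7 kcal/mol in electronic energy above the minimum at the reactant end of the path at B3LYP-D3(BJ)/def2-SVP in the gas phase, set beside a barrier of 17.4 kcal/mol in electronic energy above the minimum at the reactant end of the path at ωB97M-V/def2-TZVP//B3LYP-D3(BJ)/def2-SVP in the gas phase. How far have the two breaking bonds come at the transition state? The two breaking bonds have made 40% of their change in bond order at the transition state, on average: by that measure (under 40% early, over 60% late) it is central; where it lies on the way, in per cent of the stretch, is another measure. Past that point, what do C3-C1 and C10-O7 look like? At 73% of the stretch of the path in which the bonds change the electronic energy at B3LYP-D3(BJ)/def2-SVP in the gas phase is 8.8 kcal/mol below the minimum at the reactant end of the path, with C3-C1 at 2.21 Å (bond order 0.16), C10-O7 at 2.11 Å (0.11). At 73% of that stretch the path is not yet at its end: the energy there lies 50.1 kcal/mol above the minimum at the product end of the path. For the whole step the calculation finds a reaction energy in electronic energy between the minima at the two ends of the path at B3LYP-D3(BJ)/def2-SVP in the gas phase that comes to -58.9 kcal/mol.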